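Start with what sits on the reacting atoms in `C/[N:7]=[N+:3](\C)[N-:4]C(=O)C(F)(F)F.C1[CH:2]=[CH:9]1>>C[N:7]1[N:3](C)[N:4](C(=O)C(F)(F)F)[C@H:9]2C[C@@H:2]12`. On the left you have a chain of three nitrogens. N7 carries a methyl group. The central N3 carries a second methyl group and the formal positive charge. N4 carries the formal negative charge and a trifluoroacetyl group. The partner is an alkene whose carbons, C2 and C9, each hold one hydrogen and are both bonded to one methylene group, which closes a three-membered ring.

The step drawn here, read from left to right, is a 1,3-dipolar cycloaddition of an azimine to an alkene.

What must change? Two bonds form, N7-C2 and N4-C9. N7-N3 drops to a single bond, and so does C2-C9. The product carries a five-membered ring of N7, N3, N4, C9 and C2, fused to the three-membered ring. The transition state is endo.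

So how high is the barrier? And what do you mean by "the barrier", when one and the same saddle point can be quoted as several correct numbers? What does each change of energy kind do to it? Let us walk through them in order.

Barriers are counted from the separated molecules; unless something else is named they are given in electronic energy, in the gas phase, at ωB97M-V/def2-TZVP//B3LYP-D3(BJ)/def2-SVP. On that footing the calculation gives a 4.2 kcal/mol barrier in electronic energy above the separated molecules at ωB97M-V/def2-TZVP//B3LYP-D3(BJ)/def2-SVP in the gas phase.

Now bring in the zero-point energy. You get a 5.5 kcal/mol barrier in electronic energy with zero-point energy above the separated molecules at ωB97M-V/def2-TZVP//B3LYP-D3(BJ)/def2-SVP in the gas phase. Going from electronic energy to electronic energy with zero-point energy at B3LYP-D3(BJ)/def2-SVP in the gas phase raises the barrier, counted from the separated molecules, by 1.2 kcal/mol.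

What about enthalpy? The saddle point now stands behind a 4.7 kcal/mol barrier in enthalpy above the separated molecules at ωB97M-V/def2-TZVP//B3LYP-D3(BJ)/def2-SVP in the gas phase. Going from electronic energy to enthalpy at B3LYP-D3(BJ)/def2-SVP in the gas phase moves the barrier, counted from the separated molecules, by 0.4 kcal/mol, which counts as about the same.

The next kind is the one people mean when they talk about rates. The free energy of activation is the free energy of the saddle point minus the free energy of the starting molecules, each taken at a stated temperature and standard state.

Here the climb comes out as an 18.7 kcal/mol barrier in free energy (harmonic, 1 atm) above the separated molecules at ωB97M-V/def2-TZVP//B3LYP-D3(BJ)/def2-SVP in the gas phase. Going from electronic energy to free energy (harmonic, 1 atm) at B3LYP-D3(BJ)/def2-SVP in the gas phase raises the barrier, counted from the separated molecules, by 14.4 kcal/mol.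

And the low modes? Treating them differently brings you to an 18.4 kcal/mol barrier in free energy (low modes after Grimme, 1 atm) above the separated molecules at ωB97M-V/def2-TZVP//B3LYP-D3(BJ)/def2-SVP in the gas phase.

The standard state is the remaining choice. With harmonic modes you then have a 16.8 kcal/mol barrier in free energy (harmonic, 1 M) above the separated molecules at ωB97M-V/def2-TZVP//B3LYP-D3(BJ)/def2-SVP in the gas phase. With the Grimme treatment you arrive at a 16.5 kcal/mol barrier in free energy (low modes after Grimme, 1 M) above the separated molecules at ωB97M-V/def2-TZVP//B3LYP-D3(BJ)/def2-SVP in the gas phase.

Where does the step lead? The path has a reaction energy in electronic energy between the minima at the two ends of the path at B3LYP-D3(BJ)/def2-SVP in the gas phase that comes to -53.7 kcal/mol. The step shows a reaction energy in electronic energy between the minima at the two ends of the path at ωB97M-V/def2-TZVP//B3LYP-D3(BJ)/def2-SVP in the gas phase that comes to -56.2 kcal/mol.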